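What the forecaster could see: the structures, the bonds that change, the level and the medium. What it could not see: any number of the calculation. Start where it started. The step as drawn: `CCc1cccc([C:3]#[N+:9][S-:7])c1.Br[C:8]#[CH:1]>>CCc1cccc(-[c:3]2[n:9][s:7][c:8](Br)[cH:1]2)c1`. As drawn, from left to right, this step is a 1,3-dipolar cycloaddition of a nitrile sulfide to an alkyne. Partner A is `CCc1cccc([C:3]#[N+:9][S-:7])c1`, which bears C3, S7 and N9, and partner B is `[CH:1]#[C:8]Br`, which bears C1 and C8.

Reading the drawing: in partner A, C3 bears the ethylphenyl ring and a triple bond to N9, N9 carries the formal plus charge, and S7 at the end carries the formal minus charge. In partner B, a triple bond joins C1, which bears the hydrogen, to C8, which bears the bromine. Two bonds form, C3-C1 and S7-C8. The product holds a five-membered ring with nitrogen and sulfur next to each other, the bromine on one ring carbon and the ethylphenyl group on another.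

The forecaster reasoned that closing this ring should release a large amount of energy. The forecaster concluded that the transition state should be early and lie on the reactant side. The forecaster reasoned that sulfur should interact weakly and at long range because it was large and soft. It expected S7-C8 to stay the longer of the two contacts at the transition state, with C3-C1 the shorter one. The forecaster judged the dipole reactive and the bromine-bearing alkyne a decent partner. It expected the barrier above the complex to come mainly from entropy loss and from bending the dipole.

Now the calculation, geometry first. It locates a saddle point with a single imaginary frequency of 383i cm-1, and the path has a single stage. Start with the carbon-carbon contact. The optimised structure has a C3-C1 distance of 2.33 Å at the transition state; the forecast of 2.20 Å for C3-C1 was 0.13 Å too short, which counts as a hit. Next the contact to sulfur. Here the structure has an S7-C8 distance of 2.75 Å; the forecast of 2.60 Å for S7-C8 was 0.15 Å too short, which counts as a hit. The product end of the path, for scale, has a C3-C1 distance of 1.44 Å at the product end of the path and an S7-C8 distance of 1.73 Å. The motion across the saddle point is worth a note too. Of the stretching of the two forming bonds in the imaginary mode, C3-C1 makes up 68%.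

How far have the two new bonds come? By bond order is meant the Wiberg bond order in the IAO basis, by charge the IAO charge, at B3LYP-D3(BJ)/def2-SVP. The saddle point has C3-C1 with a bond order of 0.22 at the transition state and S7-C8 with a bond order of 0.21. Of the two triple bonds drawn in the partners, the calculation has C3-N9 with a bond order of 2.17 and C1-C8 with a bond order of 2.61. C3-C1 has made 18% of its change in bond order, and S7-C8 has made 17% of its change in bond order. On average the two forming bonds stand at 17% of their change in bond order. At the transition state, C3-C1 and S7-C8 are about equally far along, with a synchronicity of 0.97 at the transition state. The blind forecast that the transition state would be early holds: the saddle point is early.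

One charge is worth writing down. The drawn minus charge sits on S7, and the calculation has -0.11 e on S7 at the reactant end of the path and then 0.05 e on S7 at the transition state. Orbitals next: the gap from the HOMO of partner A to the LUMO of partner B at B3LYP-D3(BJ)/def2-SVP, 5.7 eV, and the gap from the HOMO of partner B to the LUMO of partner A at B3LYP-D3(BJ)/def2-SVP, 5.6 eV, are about the same.

On to the energies. What follows is free energy (harmonic, 1 M) at ωB97M-V/def2-TZVP on geometries from B3LYP-D3(BJ)/def2-SVP in the gas phase wherever nothing else is named, with each barrier counted from the complex of the two partners. The step as a whole comes to a -77.8 kcal/mol reaction energy in free energy (harmonic, 1 M) between the minima at the two ends of the path at ωB97M-V/def2-TZVP//B3LYP-D3(BJ)/def2-SVP in the gas phase. What the partners pay to reach the saddle point starts with an electronic distortion energy of partner A of 11.6 kcal/mol at B3LYP-D3(BJ)/def2-SVP in the gas phase. Partner B comes in with an electronic distortion energy of partner B of 8.9 kcal/mol at B3LYP-D3(BJ)/def2-SVP in the gas phase. Set against those is an electronic interaction energy of -12.4 kcal/mol between the two distorted partners at the transition state at B3LYP-D3(BJ)/def2-SVP in the gas phase. Last, the barrier across the functionals. With the saddle point and the minima on both sides kept as optimised at B3LYP-D3(BJ)/def2-SVP, the barrier in free energy (harmonic, 1 M) above the complex of the two partners in the gas phase comes to 16.9 kcal/mol at B3LYP-D3(BJ)/def2-SVP, 20.1 kcal/mol at M06-2X/def2-TZVP, 16.1 kcal/mol at PBE0-D3(BJ)/def2-TZVP, 20.1 kcal/mol at ωB97X-D/def2-TZVP and 18.9 kcal/mol at ωB97M-V/def2-TZVP. The blind forecast of 22.0 kcal/mol for the barrier in free energy (harmonic, 1 M) above the complex of the two partners at ωB97M-V/def2-TZVP//B3LYP-D3(BJ)/def2-SVP in the gas phase was 3.1 kcal/mol too high.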